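`c1ccc([C:7]2=[CH:2]C[CH:6]=[CH:5]2)cc1.FC(F)[CH:4]=[O:9]`

The forecaster thought first of the aldehyde carbon C4 on seeing these two structures. Look at them with me, reading from left to right: `c1ccc([C:7]2=[CH:2]C[CH:6]=[CH:5]2)cc1.FC(F)[CH:4]=[O:9]>>FC(F)[C@@H:4]1[C@@H:6]2C[C@@H:2]([C:7](c3ccccc3)=[CH:5]2)[O:9]1`. As drawn, from left to right, this step is a hetero-Diels-Alder reaction of a diene with a heterodienophile. Partner A is `[CH:6]1=[CH:5][C:7](c2ccccc2)=[CH:2]C1`, which bears C2, C5, C6 and C7, and partner B is `[O:9]=[CH:4]C(F)F`, which bears C4 and O9.

What can you read off the drawing alone? C4 carries the difluoromethyl group and C7 carries the phenyl ring. The ring of partner A has five atoms, and its methylene carbon links C2 and C6. Which bonds have to change? Two bonds form, C6-C4 and C2-O9. C4-O9 drops to a single bond. C5-C7 rises to a double bond, while C6-C5 and C7-C2 each drop to a single bond.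

Now follow the forecaster's reasoning. The forecaster reasoned that the two fluorines would pull electron density out of the carbonyl and make C4 strongly electrophilic. The forecaster thought this pull would also bring down the carbonyl antibonding orbital. It reasoned that the methylene carbon would lock C2 and C6 in place with no conformational cost to reach the reactive geometry. The forecaster assumed that the phenyl group on C7 would enrich the diene and, mistakenly, that it would spread out the positive character developing in that fragment: if C6 bonds first, that charge falls on C5 and C2, the ends of an allyl unit, and a phenyl on the middle carbon cannot spread it by conjugation.

What did all this mean for the two new bonds? A carbonyl polarised like this should make them form very unevenly. The forecaster expected C6 to attack C4 and pictured that carbon-carbon bond as the tight one at the saddle point. O9 was thought to be the less reactive end, and the forecaster inferred that its bond to C2 would stay at a long separation. Where on the path would the saddle point lie? The forecaster judged that both forming bonds would still stand well above their final lengths, and it concluded that the saddle point would come on the early side. And how high would the climb be? The forecaster argued that the free energy barrier would combine an electronic part with the entropy cost of bringing two molecules together.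

So let us turn to the calculation and take the questions one at a time. The path runs in one stage. The transition state is exo, and the reacting atoms form a ring of six atoms. Start with the carbon-carbon bond. In the optimised structure you find C6-C4 measuring 1.99 Å at the transition state. The forecast of 2.05 Å for C6-C4 turned out 0.06 Å too long, which counts as a hit. Then comes the oxygen end, with C2-O9 measuring 2.11 Å. The forecast of 2.45 Å for C2-O9 turned out 0.34 Å too long. The path ends with C6-C4 measuring 1.56 Å at the product end of the path and C2-O9 measuring 1.46 Å.

Lengths are one measure, and the electrons give you another. The bond orders are of Wiberg's kind, in the IAO basis and the charges are IAO charges, at B3LYP-D3(BJ)/def2-SVP. With that settled, how far have the two new bonds come? The bond order of C6-C4 at the transition state, 0.49, is larger than that of C2-O9, 0.31. C6-C4 has covered 52% of the way to its product bond order at the transition state, and C2-O9 has covered 34% of the way to its product bond order. At the transition state, C2-O9 is less advanced than C6-C4. The ring of partner A carries a bond order of 1.40 for C5-C7 at the transition state, a bond order of 1.34 for C6-C5 and a bond order of 1.38 for C7-C2. The aldehyde's carbon-oxygen link has a bond order of 1.42 for C4-O9. On average the two forming bonds stand at 43% of their change in bond order, and the computed structure has a synchronicity of 0.80 at the transition state. The blind forecast that the transition state would be early does not hold: the saddle point is central.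

What about the electrons moving between the molecules? Partner A has given up 0.30 e of charge at the transition state, and partner B has taken up 0.30 e of charge at the transition state. Look at the aldehyde's two reacting atoms, where you find a charge of 0.25 e on C4 at the reactant end of the path beside a charge of 0.12 e on C4 at the transition state. Its oxygen has a charge of -0.35 e on O9 at the reactant end of the path beside a charge of -0.47 e on O9 at the transition state. On the other molecule you can compare a charge of -0.15 e on C2 at the reactant end of the path with a charge of 0.00 e on C2 at the transition state, and a charge of -0.15 e on C6 at the reactant end of the path with a charge of -0.14 e on C6 at the transition state.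

Which pair of frontier orbitals lies closer? The gap from the HOMO of partner B to the LUMO of partner A at B3LYP-D3(BJ)/def2-SVP, 6.8 eV, is larger than the gap from the HOMO of partner A to the LUMO of partner B at B3LYP-D3(BJ)/def2-SVP, 3.9 eV.

That leaves the energies, and you need their setting. Here it is: the setting, unless another is named: free energy (harmonic, 1 atm), ωB97M-V/def2-TZVP//B3LYP-D3(BJ)/def2-SVP, the gas phase, with a barrier measured from the separated molecules. What does it cost to bend the two molecules into their saddle-point shapes? The electronic distortion energy of partner A at B3LYP-D3(BJ)/def2-SVP in the gas phase, 20.8 kcal/mol, is larger than that of partner B, 15.5 kcal/mol. Against that cost stands an electronic interaction energy of -26.0 kcal/mol between the two distorted partners at the transition state at B3LYP-D3(BJ)/def2-SVP in the gas phase. Across the whole step the calculation arrives at a reaction energy of -0.5 kcal/mol at ωB97M-V/def2-TZVP//B3LYP-D3(BJ)/def2-SVP in the gas phase, in free energy (harmonic, 1 atm), between the separate, relaxed molecules of the two sides. And the climb itself? The barrier in free energy (harmonic, 1 atm) above the separated molecules in the gas phase, always with the saddle point and the minima on both sides as optimised at B3LYP-D3(BJ)/def2-SVP, comes to 25.7 kcal/mol at B3LYP-D3(BJ)/def2-SVP, 26.6 kcal/mol at M06-2X/6-31G(d), 30.5 kcal/mol at M06-2X/def2-TZVP, 26.0 kcal/mol at PBE0-D3(BJ)/def2-TZVP and 29.8 kcal/mol at ωB97M-V/def2-TZVP. The blind forecast of 23.0 kcal/mol for the barrier in free energy (harmonic, 1 atm) above the separated molecules at ωB97M-V/def2-TZVP//B3LYP-D3(BJ)/def2-SVP in the gas phase turned out 6.8 kcal/mol too low.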